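The question is how high the barrier of the step `C[C:7]1=[CH:3][C:8](=O)[C@H:4]1F>>C/[C:7]([CH:3]=[C:8]=O)=[CH:4]\F` comes out at each of several levels of theory, and what reaction energy belongs to each level.

Start with the reactant as drawn. Its ring has four members. C7 carries the methyl group and stands double-bonded to C3, which carries one hydrogen. C8 is the carbonyl carbon and sits between C3 and C4. C4 carries the fluorine and one hydrogen, and it closes the ring back to C7. The carbonyl group on C8 and the fluorine on C4 therefore stand on the two ends of the ring bond that is missing on the right.

Reading across to the product, C8-C4 breaks. C8-C3 rises to a double bond, C7-C4 rises to a double bond, and C3-C7 drops to a single bond. The ring is gone, and an open chain runs from C4 through C7 and C3 to C8 and its oxygen. C7 keeps the methyl group, and C4 keeps the fluorine.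

As drawn, from left to right, this step is an electrocyclic ring opening of a cyclobutenone to a vinylketene.

The saddle point and the minima on both sides were optimised at B3LYP-D3(BJ)/def2-SVP in gas phase, and every other level here is a single point on those structures. What follows is electronic energy at B3LYP-D3(BJ)/def2-SVP in the gas phase wherever nothing else is named, with each barrier counted from the reactant at its lowest located minimum. Three questions are open. How high is the barrier at the geometry's own level? Which way does each other level shift it, and by how much? What reaction energy does each level give?

Take the shifts ahead of the barriers, beginning with the two levels that share the functional of the geometry's level and differ from it in basis set. Set against B3LYP-D3(BJ)/def2-SVP, B3LYP-D3(BJ)/6-31G(d)//B3LYP-D3(BJ)/def2-SVP moves the barrier, counted from the reactant at its lowest located minimum, by 0.6 kcal/mol, which counts as about the same, both in electronic energy in the gas phase. The second of these two comes next: set against B3LYP-D3(BJ)/def2-SVP, B3LYP-D3(BJ)/def2-TZVP//B3LYP-D3(BJ)/def2-SVP moves the barrier, counted from the reactant at its lowest located minimum, by 0.6 kcal/mol, which counts as about the same, both in electronic energy in the gas phase.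

Two other functionals remain, each with a basis set of its own. Set against B3LYP-D3(BJ)/def2-SVP, M06-2X/6-311+G(d,p)//B3LYP-D3(BJ)/def2-SVP raises the barrier, counted from the reactant at its lowest located minimum, by 3.2 kcal/mol, both in electronic energy in the gas phase. The last one goes the same way through the same comparison: set against B3LYP-D3(BJ)/def2-SVP, ωB97X-D/def2-TZVP//B3LYP-D3(BJ)/def2-SVP raises the barrier, counted from the reactant at its lowest located minimum, by 3.9 kcal/mol, both in electronic energy in the gas phase.

Now the barriers themselves, in the same order of levels. Keeping the structures of the saddle point and of the minima on both sides as B3LYP-D3(BJ)/def2-SVP gave them, the barrier in electronic energy above the reactant at its lowest located minimum in the gas phase is 22.6 kcal/mol at B3LYP-D3(BJ)/def2-SVP, 23.2 kcal/mol at B3LYP-D3(BJ)/6-31G(d), 22.1 kcal/mol at B3LYP-D3(BJ)/def2-TZVP, 25.8 kcal/mol at M06-2X/6-311+G(d,p) and 26.5 kcal/mol at ωB97X-D/def2-TZVP.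

The reaction energies remain, again level by level. The step comes with a -3.4 kcal/mol reaction energy in electronic energy between the separate, relaxed molecules of the two sides at B3LYP-D3(BJ)/def2-SVP in the gas phase. Beside it stands a -1.5 kcal/mol reaction energy in electronic energy between the separate, relaxed molecules of the two sides at B3LYP-D3(BJ)/6-31G(d)//B3LYP-D3(BJ)/def2-SVP in the gas phase. Next comes a -4.1 kcal/mol reaction energy in electronic energy between the separate, relaxed molecules of the two sides at B3LYP-D3(BJ)/def2-TZVP//B3LYP-D3(BJ)/def2-SVP in the gas phase. The first of the two other functionals gives a -1.8 kcal/mol reaction energy in electronic energy between the separate, relaxed molecules of the two sides at M06-2X/6-311+G(d,p)//B3LYP-D3(BJ)/def2-SVP in the gas phase. Closing the series stands a 0.3 kcal/mol reaction energy in electronic energy between the separate, relaxed molecules of the two sides at ωB97X-D/def2-TZVP//B3LYP-D3(BJ)/def2-SVP in the gas phase.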